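Which bonds change in this step, you ask? Read the drawing with me: `C[C@@H]1[C@H](OC(=O)c2ccccc2)OC(=O)[C@@]1(C)[C:6](C)=[O:3].[IrH+:5]<-1<-2<-3<-45(<-[NH2:4]CC[N:2]5S(C)(=O)=O)<-[cH-]5[cH]1[cH]2[cH]3[cH]54>>C[C@@H]1[C@H](OC(=O)c2ccccc2)OC(=O)[C@@]1(C)[C@@H:6](C)[OH:3].[Ir+:5]<-1<-2<-3<-45(<-[cH]6[cH]1[cH-]2[cH]4[cH]36)[NH:4]CC[N:2]5S(=O)(=O)C`. As drawn, C6-H5 and O3-H4 form, and Ir5-H5 and N4-H4 break. A neural network potential named OrbMol v2 provided both energies and geometries. Begin with the organic partner on the left. Its carbonyl carbon C6 carries a methyl group and hangs from a quaternary carbon of a five-membered lactone ring, and that ring also holds a methyl-bearing carbon and a carbon with a benzoyloxy group. Turn now to the metal partner. In the starting complex Ir5 bears cyclopentadienyl and a mesylated ethylenediamine. H5 sits directly on Ir5, H4 sits on N4, and Ir5-N4 joins those atoms, while N2 carries the sulfonyl group and closes a five-membered chelate ring with Ir5. The whole is neutral, as the charges drawn on the metal and on its ring cancel. At the start and at the end the two molecules form one complex. The step is the reduction of a carbonyl group by an iridium hydride and the amine bound beside it. On the far side, C6 is the carbon of a secondary alcohol, and N4 stays on Ir5 as an amido nitrogen.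

The drawing leaves the timing open. Do H5 and H4 travel in step, or does one run ahead? The hydride still bridges metal and carbon at the saddle point, nearer to carbon, while the proton is on the move. In the first minimum Ir5-H5 is 1.59 Å, at the saddle point 1.92 Å, and in the first minimum N4-H4 is 1.02 Å, at the transition state 1.19 Å. How do the new bonds settle? C6-H5 goes from 1.21 Å at the transition state to 1.10 Å in the second minimum, and O3-H4 is 0.98 Å in the second minimum. The saddle-point length of O3-H4 is left out, as the method fixes it less well. What becomes of the carbonyl link? O3-C6 reads 1.33 Å at the saddle point, against 1.21 Å in the first minimum and 1.41 Å in the second minimum. Does the chelate ring take part? In the first minimum Ir5-N4 is 2.14 Å, at the saddle point 2.08 Å, in the second minimum 1.98 Å, and Ir5-N2 goes from 2.13 Å through 2.06 Å in the transition structure to 1.98 Å. How straight is the path of each travelling hydrogen? The angle Ir5-H5-C6 measures 147° at the transition state, and at the saddle point the angle N4-H4-O3 comes to 165°.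

What does all this cost? OrbMol v2 aims to copy ωB97M-V/def2-TZVPD; a small network trained at that level on like steps corrected its electronic energies. Electronic energies include no zero-point energy, and a hydrogen moves in this step. Gas-phase electronic energy is meant, measured from the first minimum. The step opens with a climb of 20.6 kcal/mol to the saddle point. The barrier is counted from one conformer and arrangement of the partners, and a lower one may exist. Counted from the start, the final form is 6.0 kcal/mol higher. The alcohol complex then faces 14.6 kcal/mol for the reverse step.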